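`C[B:5](C)[CH2:6][C:2](c1c(F)c(F)c(F)c(F)c1F)=[O:1]`

Start with what the drawing allows. Boron B5 carries two methyl groups and is bonded to the methylene carbon C6. C6 is bonded to the carbonyl carbon C2, and C2 bears the oxygen O1 and a phenyl ring with five fluorine atoms. The reaction as drawn is `C[B:5](C)[CH2:6][C:2](c1c(F)c(F)c(F)c(F)c1F)=[O:1]>>C[B:5](C)[O:1][C:2](c1c(F)c(F)c(F)c(F)c1F)=[CH2:6]`. Reading the two sides against each other, B5-C6 breaks and B5-O1 forms. C6-C2 rises to a double bond, and C2-O1 drops to a single bond. The step drawn here, read from left to right, is a 1,3-shift of boron from carbon to oxygen in an alpha-boryl ketone.

A careful reader now wants three things settled. How high is the saddle point between these two structures? What kind of energy does that height refer to? If the kind of energy is exchanged, does the answer stay put, or does it become a different number?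

A convention has to come before any value. Energies are given in electronic energy at ωB97M-V/def2-TZVP//B3LYP-D3(BJ)/def2-SVP in the gas phase, unless something else is named, and a barrier is counted from the reactant at its lowest located minimum. On that footing, the calculation arrives at a barrier in electronic energy above the reactant at its lowest located minimum at ωB97M-V/def2-TZVP//B3LYP-D3(BJ)/def2-SVP in the gas phase that comes to 11.5 kcal/mol.

That value describes motionless nuclei, which raises the question of what the vibrations do to it. Zero-point energy is the vibrational energy that a molecule keeps even in its lowest vibrational state. Once it is included, the step has a barrier in electronic energy with zero-point energy above the reactant at its lowest located minimum at ωB97M-V/def2-TZVP//B3LYP-D3(BJ)/def2-SVP in the gas phase that comes to 11.3 kcal/mol. As a shift, going from electronic energy to electronic energy with zero-point energy at B3LYP-D3(BJ)/def2-SVP in the gas phase moves the barrier, counted from the reactant at its lowest located minimum, by 0.1 kcal/mol, which counts as about the same.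

Enthalpy is the next term to test. Here the step shows a barrier in enthalpy above the reactant at its lowest located minimum at ωB97M-V/def2-TZVP//B3LYP-D3(BJ)/def2-SVP in the gas phase that comes to 10.7 kcal/mol. Seen as a shift, going from electronic energy to enthalpy at B3LYP-D3(BJ)/def2-SVP in the gas phase moves the barrier, counted from the reactant at its lowest located minimum, by 0.7 kcal/mol, which counts as about the same.

Free energy demands two further decisions: how the low modes are treated and which standard state applies. Take the harmonic treatment to begin with. It yields a barrier in free energy (harmonic, 1 atm) above the reactant at its lowest located minimum at ωB97M-V/def2-TZVP//B3LYP-D3(BJ)/def2-SVP in the gas phase that comes to 12.7 kcal/mol. As a shift, going from electronic energy to free energy (harmonic, 1 atm) at B3LYP-D3(BJ)/def2-SVP in the gas phase raises the barrier, counted from the reactant at its lowest located minimum, by 1.2 kcal/mol.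

What happens when the standard state is exchanged? The calculation then has a barrier in free energy (harmonic, 1 M) above the reactant at its lowest located minimum at ωB97M-V/def2-TZVP//B3LYP-D3(BJ)/def2-SVP in the gas phase that comes to 12.7 kcal/mol.

And what of the low modes themselves? Their treatment after Grimme brings a barrier in free energy (low modes after Grimme, 1 atm) above the reactant at its lowest located minimum at ωB97M-V/def2-TZVP//B3LYP-D3(BJ)/def2-SVP in the gas phase that comes to 12.2 kcal/mol. Put as a shift, going from electronic energy to free energy (low modes after Grimme, 1 atm) at B3LYP-D3(BJ)/def2-SVP in the gas phase moves the barrier, counted from the reactant at its lowest located minimum, by 0.7 kcal/mol, which counts as about the same. With the other standard state, the step has a barrier in free energy (low modes after Grimme, 1 M) above the reactant at its lowest located minimum at ωB97M-V/def2-TZVP//B3LYP-D3(BJ)/def2-SVP in the gas phase that comes to 12.2 kcal/mol.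

One question remains: where does the step lead? The path ends at a reaction energy in electronic energy between the minima at the two ends of the path at ωB97M-V/def2-TZVP//B3LYP-D3(BJ)/def2-SVP in the gas phase that comes to -17.6 kcal/mol. The geometry level shows a reaction energy in electronic energy between the minima at the two ends of the path at B3LYP-D3(BJ)/def2-SVP in the gas phase that comes to -19.1 kcal/mol.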